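`C=C/[CH:6]=[C:5](CCC)\[CH:2]=[CH:9]/[CH3:4]`

Note to self, reading the drawing: H4 sits on C4, the carbon of a methyl group on C9. C9 is joined to C2, C2 to C5, and C5 to C6. C5 carries a propyl chain, and C6 carries a vinyl group. Drawn in full, with labels on: `C=C/[CH:6]=[C:5](CCC)\[CH:2]=[CH:9]/[CH3:4]>>C=C[CH2:6]/[C:5](CCC)=[CH:2]\[CH:9]=[CH2:4]`.

As drawn, from left to right, this step is a [1,5]-sigmatropic hydrogen shift.

Bond by bond: H4-C4 breaks and H4-C6 forms. Along the carbon stretch, C4-C9 rises to a double bond, C9-C2 drops to a single bond, C2-C5 rises to a double bond and C5-C6 drops to a single bond. In the product, C4 is a terminal methylene, C6 is a methylene carrying the vinyl group, and the propyl chain is still on C5. So H4 travels between the two ends of a stretch of five carbons.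

The saddle point of this shift and the minima on both sides were optimised at B3LYP-D3(BJ)/def2-SVP, and every other level here is a single point on those same geometries. That leaves three things open. How high is the saddle point above the reactant? What does the dispersion term do to that height? What does a move to B3LYP-D3(BJ)/def2-TZVP do to it?

Worth keeping the convention straight for later: what follows is electronic energy at B3LYP-D3(BJ)/def2-SVP in the gas phase, with each barrier counted from the reactant at its lowest located minimum, wherever nothing else is named.

I log the shifts ahead of the barriers, with the dispersion term to start with. At B3LYP-D3(BJ)/def2-SVP, in electronic energy, the D3(BJ) dispersion term lowers the barrier, counted from the reactant at its lowest located minimum, by 2.1 kcal/mol. On the basis-set side, from B3LYP-D3(BJ)/def2-SVP to B3LYP-D3(BJ)/def2-TZVP//B3LYP-D3(BJ)/def2-SVP the barrier, counted from the reactant at its lowest located minimum, rises by 1.6 kcal/mol; both barriers are in electronic energy in the gas phase.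

Now the barriers themselves, in the same order of levels, each one to be quoted with its level attached. One set of structures, the saddle point and the minima on both sides as optimised at B3LYP-D3(BJ)/def2-SVP, gives a barrier in electronic energy above the reactant at its lowest located minimum in the gas phase of 37.3 kcal/mol at B3LYP-D3(BJ)/def2-SVP, 39.4 kcal/mol at B3LYP/def2-SVP and 38.9 kcal/mol at B3LYP-D3(BJ)/def2-TZVP.

The product side gets its own entry, again in that order of levels. The list opens with a reaction energy of 4.3 kcal/mol at B3LYP-D3(BJ)/def2-SVP in the gas phase, in electronic energy, between the reactant and the product, each at its lowest located minimum. Next comes a reaction energy of 3.8 kcal/mol at B3LYP/def2-SVP//B3LYP-D3(BJ)/def2-SVP in the gas phase, in electronic energy, between the reactant and the product, each at its lowest located minimum. The calculation closes the list with a reaction energy of 4.1 kcal/mol at B3LYP-D3(BJ)/def2-TZVP//B3LYP-D3(BJ)/def2-SVP in the gas phase, in electronic energy, between the reactant and the product, each at its lowest located minimum.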